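`CC(C)C[C:4](/[CH:2]=[CH:3]\[O:9][C:8](C)=O)=[O:6]>>CC(C)C/[C:4](=[CH:2]/[CH:3]=[O:9])[O:6][C:8](C)=O`

`C[C:8](=O)[O:9]/[CH:3]=[CH:2]\[C:4](c1ccccn1)=[O:6]>>C[C:8](=O)[O:6]/[C:4](c1ccccn1)=[CH:2]\[CH:3]=[O:9]`

The two reactions shown share their class: either one, taken from left to right as drawn, is a 1,5-shift of an acyl group between the two oxygens of an enol ester of a 1,3-dicarbonyl compound.

One group is changed: C4 carries an isobutyl group in the isobutyl member and a 2-pyridyl group in the 2-pyridyl member. On the left-hand side of each reaction stands the enol ester with its acetyl group on O9, the oxygen attached to C3, while C4 is a ketone carbon with O6 as its carbonyl oxygen. On the right-hand side the acetyl group is on O6, and C3 is an aldehyde carbon with O9 as its carbonyl oxygen. Both reactions make the same bond changes. The O6-C8 bond forms, and the O9-C8 bond is lost. C2-C3 drops to a single bond and C4-C2 rises to a double bond. C3-O9 rises to a double bond and O6-C4 drops to a single bond. The changed group stands on C4 on both sides, so it sits on an atom whose bonds change, and it is next to O6 and C2. In the isobutyl member a methylene carbon is the atom bonded to C4. In the 2-pyridyl member that atom is the ring carbon next to the ring nitrogen.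

Lower means further towards the negative; at 1.0 kcal/mol or less apart, two reaction energies are too close to call; a reaction energy is, for both members, the difference between the reactant and the product, each at its lowest located minimum, left-hand side subtracted from right-hand side; at neither level is a structure relaxed again: reactants and products stand as optimised at B3LYP-D3(BJ)/def2-SVP; only the level changes; the reaction energies stay electronic and in the gas phase.

At B3LYP-D3(BJ)/def2-SVP the isobutyl member shows a reaction energy of 1.0 kcal/mol, the 2-pyridyl member one of 2.0 kcal/mol; the two differ by 1.0 kcal/mol: too close to call.

At ωB97M-V/def2-TZVP the reaction energy of the isobutyl member is 2.0 kcal/mol and that of the 2-pyridyl member 3.1 kcal/mol; the difference comes to 1.1 kcal/mol, and the lower value belongs to the isobutyl member.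

Run the 2-pyridyl member's reaction forwards and the isobutyl member's backwards, on paper: the energy of that exchange is the 2-pyridyl member's reaction energy less the isobutyl member's.

Putting ωB97M-V/def2-TZVP in place of B3LYP-D3(BJ)/def2-SVP shifts the isobutyl member's reaction energy by +1.0 kcal/mol and the 2-pyridyl member's by +1.1 kcal/mol; the difference was +1.0 kcal/mol and becomes +1.1 kcal/mol: a change of 0.1 kcal/mol.

For 310 counted pairs from 234 reactions of the class, by size, reaction energies shift by 0.3 kcal/mol in the median and differences change by 0.3 kcal/mol; eight in ten differences change by no more than 0.8 kcal/mol; a lower member can be named at B3LYP-D3(BJ)/def2-SVP in 83 pairs: at ωB97M-V/def2-TZVP the same member is lower in 56, the other in none, and the call is too close in 27; this pair is one of the pairs counted for the class.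

For one more pair from the class, carry the difference at B3LYP-D3(BJ)/def2-SVP over unchanged; eight times out of ten the difference at ωB97M-V/def2-TZVP lies within 0.8 kcal/mol of that; the lower member stays the lower in 56 of 83 pairs that can be ranked; single reaction energies are shifted no more than differences in this class: 0.3 kcal/mol against 0.3 kcal/mol in the median; what is measured is the change of level, not the error of either level.

In this pair the difference changes by 0.1 kcal/mol, within the rule's 0.8 kcal/mol; no ranking can be given at B3LYP-D3(BJ)/def2-SVP; at ωB97M-V/def2-TZVP the isobutyl member is the lower.

How often such an estimate holds was counted on some computed cases of the class; for further cases it may hold less often.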